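The reactant `C[c:8]1[cH:7][c:3]([OH:5])n[nH]1` is a five-membered ring with two adjacent nitrogen atoms. C3 carries the hydroxyl group O5-H5, C8 carries a methyl group, and C7, a ring carbon with one hydrogen, sits between C3 and C8. The product is drawn as `C[C+:8]1[CH2:7][C:3]([O-:5])=NN1`: C7 has become a methylene carbon, O5 bears a formal negative charge and C8 a formal positive charge. Two bonds to hydrogen are at stake. O5-H5 breaks, and C7-H5 forms. H5, O5, C3 and C7 make up a four-membered ring at the transition state, while C8 lies outside that ring.

From the structures alone, the forecaster reasoned that a hydrogen crossing such a small ring would be costly in itself. It reasoned that the separated charges of the product would add to that cost, so that the barrier should be very high. The forecaster argued that the product, with its charges poorly accommodated, should lie high above the reactant, and it expected a late transition state for that reason. The forecaster thought that O5-H5 could stretch and let the hydrogen swing partly free before C7 came within bonding reach, so it expected the loss of O5-H5 to come before the making of C7-H5. No intermediate was expected, and the path should run in one stage through one saddle point.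

Two conventions are needed for following the path. For the energies, the level is B3LYP-D3(BJ)/def2-SVP in the gas phase and the energies are given in electronic energy, unless something else is named; a barrier is counted from the minimum at the reactant end of the path. For the bonds, by bond order is meant the Wiberg bond order in the IAO basis.

The thing to look at on the way up is H5 between its two partners, O5 and C7. 30% into the stretch of the path in which the bonds change, the electronic energy at B3LYP-D3(BJ)/def2-SVP in the gas phase stands at 57.9 kcal/mol above the minimum at the reactant end of the path; C7-H5 is 1.61 Å long (bond order 0.14), O5-H5 is 1.19 Å long (0.61). What remains to be asked here is where the top of the path lies within this stretch. In the calculation, the transition state comes at 55% of the stretch of the path in which the bonds change. On the position of the saddle point, the blind forecast that the transition state would be late does not hold: judged by how far the bond changes have come, the transition state is central.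

The height of that saddle point comes next. The path itself has a barrier of 73.2 kcal/mol in electronic energy above the minimum at the reactant end of the path at B3LYP-D3(BJ)/def2-SVP in the gas phase. A single-point energy on the same geometries yields a barrier of 74.8 kcal/mol in electronic energy above the minimum at the reactant end of the path at ωB97M-V/def2-TZVP//B3LYP-D3(BJ)/def2-SVP in the gas phase. The blind forecast of 62.0 kcal/mol for the barrier in electronic energy above the minimum at the reactant end of the path at B3LYP-D3(BJ)/def2-SVP in the gas phase came out 11.2 kcal/mol too low.

How do the two bonds to H5 share the stretch? For the bond to oxygen, O5-H5 is half changed at 44% of the stretch of the path in which the bonds change, and for the bond to carbon, C7-H5 is half changed at 57% of that stretch. Concerning the sequence, the blind forecast that O5-H5 would change before C7-H5 along the path has the numbers leaning for it: they put O5-H5 ahead, though not by enough on every measure for a firm call.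

As to the number of stages, the forecast that the path would run in one stage holds: the path has a single stage.

Beyond the saddle point the same two distances are worth reading again near the product end, where H5 stands close to C7. 94% into the stretch of the path in which the bonds change, the electronic energy at B3LYP-D3(BJ)/def2-SVP in the gas phase stands at 48.5 kcal/mol above the minimum at the reactant end of the path; C7-H5 is 1.13 Å long (bond order 0.81), O5-H5 is 1.86 Å long (0.03).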